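`COCC(=O)[N:3]=[S@:8](C)[CH:6]1CCC[CH2:2]1`

Let us begin at the board with what is drawn. Sulfur S8 carries a methyl group, a double bond to N3, and a single bond to C6 of a cyclopentane ring. N3 bears the methoxyacetyl group, so an amide carbonyl sits right next to it. C2 is the ring neighbour of C6, and H2 is the hydrogen on C2 that we care about.

Here is the step as drawn: `COCC(=O)[N:3]=[S@:8](C)[CH:6]1CCC[CH2:2]1>>COCC(=O)[NH:3][S:8]C.C1C[CH:6]=[CH:2]C1`

On the right, sulfur keeps its methyl group and stays bonded to N3, which now bears the former H2, and the ring has a double bond between C2 and C6. So H2-N3 forms, H2-C2 breaks, C6-S8 breaks, N3-S8 drops to a single bond, and C2-C6 rises to a double bond.

As drawn, from left to right, this step is a syn elimination of a sulfilimine over five centres, the nitrogen taking the beta hydrogen, giving an alkene and a sulfenamide.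

From the structures alone, what would we predict? The forecaster reasoned that N3 would act as a good internal base, and that the cyclopentane ring would bring H2 within its reach at little cost. The forecaster argued that the climb would be smaller than in the related oxygen case. It reasoned that H2-C2 would stretch first, and that C6-S8 would break mostly beyond the saddle. The forecaster pictured a transition state neither clearly early nor clearly late. The forecaster assumed a single saddle on a smooth path, and that means one stage.

Now we walk along the path. The level is B3LYP-D3(BJ)/def2-SVP in the gas phase, the energies are given in electronic energy and a barrier is counted from the minimum at the reactant end of the path, unless something else is named. Bond orders are Wiberg bond orders in the IAO basis.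

For H2 and for the C6-S8 bond, the computed path tells us that 26% into the stretch of the path in which the bonds change, the electronic energy at B3LYP-D3(BJ)/def2-SVP in the gas phase stands at 12.5 kcal/mol above the minimum at the reactant end of the path; H2-N3 is 1.86 Å long (bond order 0.08), H2-C2 is 1.11 Å long (0.84), C6-S8 is 2.09 Å long (0.76).

Where does the transition state lie? The transition state lies at 62% of the stretch of the path in which the bonds change. The blind forecast that the transition state would be central holds: early or late is judged here by the bond orders: on average the three forming and breaking bonds have come 44% of their way at the transition state (early under 40%, late over 60%), which makes it central; the place on the way, in per cent of the stretch, is a second measure.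

Do H2-C2 and H2-N3 change in step, or one behind the other? Along the path H2-C2 and H2-N3 change together. Turning to the sequence, the blind forecast that H2-C2 would change before C6-S8 along the path stays open: the calculation does not settle it.

How high is the saddle? The calculation gives a 31.2 kcal/mol barrier at ωB97M-V/def2-TZVP//B3LYP-D3(BJ)/def2-SVP in the gas phase, in electronic energy, above the minimum at the reactant end of the path. Along the path itself we have a 19.6 kcal/mol barrier at B3LYP-D3(BJ)/def2-SVP in the gas phase, in electronic energy, above the minimum at the reactant end of the path. The blind forecast of 25.0 kcal/mol for the barrier in electronic energy above the minimum at the reactant end of the path at B3LYP-D3(BJ)/def2-SVP in the gas phase proved 5.4 kcal/mol too high.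

On the shape of the profile, the blind forecast that the path would run in one stage holds: the path has a single stage.

Looking again at H2-N3 and C6-S8, we find in the calculation that 99% into the stretch of the path in which the bonds change, the electronic energy at B3LYP-D3(BJ)/def2-SVP in the gas phase stands at 2.7 kcal/mol below the minimum at the reactant end of the path; H2-N3 is 1.03 Å long (bond order 0.83), H2-C2 is 1.96 Å long (0.05), C6-S8 is 2.67 Å long (0.08).

At 99% of that stretch the path is not yet at its end: the energy there lies 11.4 kcal/mol above the minimum at the product end of the path.

The step as a whole comes out with a -14.1 kcal/mol reaction energy at B3LYP-D3(BJ)/def2-SVP in the gas phase, in electronic energy, between the minima at the two ends of the path. Oxidised sulfur needs a larger basis than def2-SVP. On the same geometries the more reliable ωB97M-V/def2-TZVP gives this step a reaction energy of -6.8 kcal/mol.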